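`Cl[c:8]1nc[cH:2][n:1][n:7]1.COC(C[C:9]#[CH:3])OC`

Two bonds have to form, C8-C3 and C2-C9, and two have to break, C8-N7 and N1-C2, in the reaction `Cl[c:8]1nc[cH:2][n:1][n:7]1.COC(C[C:9]#[CH:3])OC>>COC(C[c:9]1[cH:2]cn[c:8](Cl)[cH:3]1)OC.[N:1]#[N:7]`. Partner A is `Cl[c:8]1nc[cH:2][n:1][n:7]1`, which bears N1, C2, N7 and C8, and partner B is `[CH:3]#[C:9]CC(OC)OC`, which bears C3 and C9. As drawn, from left to right, this step is a Diels-Alder reaction of a triazine or pyridazine with an alkyne in which dinitrogen leaves in the same kinetic step. From the saddle point the path followed at this level leads down to the aromatic ring and dinitrogen and passes the bicyclic adduct's geometry without stopping at a minimum.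

Start with what the drawing settles. Partner A is a six-membered ring holding three nitrogen atoms. C8 carries the chlorine and is bonded to N7 and to another ring nitrogen, while C2 carries a hydrogen and is bonded to N1. N1 and N7 are neighbours, and they end up as dinitrogen. In partner B, C3 is the terminal alkyne carbon and carries a hydrogen, while C9 carries a methylene group that leads on to a carbon with two methoxy groups. The drawing pairs C3 with C8 and C9 with C2.

That leaves several things unknown. Do the two new bonds keep pace with each other? Have the ring bonds begun to go by the time the new ones take shape? Which partner gives electrons, and how high is the climb?

Distances come first. The optimised structure has C8-C3 at 2.13 Å and C2-C9 at 2.18 Å and C8-N7 at 1.39 Å and N1-C2 at 1.38 Å at the transition state. A distance means little until its ends are known. Partner A starts with C8-N7 measuring 1.33 Å at the reactant end of the path and N1-C2 measuring 1.33 Å. The new bonds finish with C8-C3 measuring 1.40 Å at the product end of the path and C2-C9 measuring 1.40 Å.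

Progress needs a second measure, and here charges are IAO charges and bond orders are Wiberg bond orders in the IAO basis, at B3LYP-D3(BJ)/def2-SVP. How far has each new bond come? C8-C3 has covered 26% of the way to its product bond order at the transition state, and C2-C9 has covered 24% of the way to its product bond order. Along the path C8-C3 and C2-C9 change together. And the ring bonds? C8-N7 has covered 16% of the way to its product bond order at the transition state, and N1-C2 has covered 16% of the way to its product bond order. Along the path C8-N7 and N1-C2 change together. How do the two pairs relate? Along the path C8-N7 lags behind C8-C3, and along the path N1-C2 lags behind C2-C9.

Where does this point lie between the ends? On average the four forming and breaking bonds stand at 21% of their change in bond order at the transition state, and the saddle point is early. Does the path stop anywhere between the forming and the breaking? The path runs in two stages through a single transition state, with no minimum between them.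

What moves in the crossing itself? The computed saddle point has a single imaginary frequency of 525i cm-1. Of the stretching of the four forming and breaking bonds in the imaginary mode, C8-C3 makes up 52%. Of the stretching of the four forming and breaking bonds in the imaginary mode, C2-C9 makes up 45%.

Now the electrons. In the calculation, partner B has given up 0.09 e of charge at the transition state, and partner A has taken up 0.09 e of charge at the transition state.

Only the energies remain. Before any height is quoted, unless the sentence names something else, read every energy as free energy (low modes after Grimme, 1 atm) at ωB97M-V/def2-TZVP on geometries from B3LYP-D3(BJ)/def2-SVP in the gas phase and every barrier as measured from the complex of the two partners. The calculation gives a 30.2 kcal/mol barrier at ωB97M-V/def2-TZVP//B3LYP-D3(BJ)/def2-SVP in the gas phase, in free energy (low modes after Grimme, 1 atm), above the complex of the two partners. Where does the step end? The computed path closes with a reaction energy of -101.0 kcal/mol at ωB97M-V/def2-TZVP//B3LYP-D3(BJ)/def2-SVP in the gas phase, in free energy (low modes after Grimme, 1 atm), between the minima at the two ends of the path.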